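Begin with what the drawings settle. In `C[Si:5](C)(C)[CH2:4][C:7](=[O:3])C1CC1` and in `CO[C:7](=[O:3])[CH2:4][Si:5](C)(C)C` a trimethylsilyl group stands on C4, and C4 is bonded to C7, the carbonyl carbon that carries O3. Both reactions move that silicon from carbon to oxygen: `C[Si:5](C)(C)[CH2:4][C:7](C1CC1)=[O:3]>>C[Si:5](C)(C)[O:3][C:7](C1CC1)=[CH2:4]` is the first, and `CO[C:7](=[O:3])[CH2:4][Si:5](C)(C)C>>CO[C:7]([O:3][Si:5](C)(C)C)=[CH2:4]` the second. Si5-C4 breaks and Si5-O3 forms. C4-C7 rises to a double bond and C7-O3 drops to a single bond. The one change sits on C7, an atom at the centre of these events: a cyclopropyl group in the first member, a methoxy group in the second.

What has to be asked first is what that change should do to the barrier. The forecaster pictured an enolate-like transition state. It reasoned that the methoxy lone pair would already be donating into the carbonyl. It thought that this carbonyl would accept negative charge from C4 less willingly. The forecaster judged that the cyclopropyl group would be too weak a donor to spoil an ordinary ketone. The forecaster concluded that the cyclopropyl member would have the lower barrier, and it guessed a size for the gap.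

What follows is electronic energy at ωB97M-V/def2-TZVP on geometries from B3LYP-D3(BJ)/def2-SVP in the gas phase wherever nothing else is named, with each barrier counted from the reactant at its lowest located minimum. On the direction of the effect, the blind forecast that the cyclopropyl member would have the lower barrier holds: the barrier in electronic energy above the reactant at its lowest located minimum at ωB97M-V/def2-TZVP//B3LYP-D3(BJ)/def2-SVP in the gas phase for the cyclopropyl member, 30.6 kcal/mol, is lower than that for the methoxy member, 37.0 kcal/mol. The blind forecast of 4.0 kcal/mol for the gap by which the cyclopropyl member would lie below the other, both barriers taken in electronic energy above the reactant at its lowest located minimum at ωB97M-V/def2-TZVP//B3LYP-D3(BJ)/def2-SVP in the gas phase, came out 2.4 kcal/mol too small. How far apart do the two barriers stand? In the calculation, the barrier in electronic energy above the reactant at its lowest located minimum at ωB97M-V/def2-TZVP//B3LYP-D3(BJ)/def2-SVP in the gas phase of the methoxy member lies 6.4 kcal/mol above that of the cyclopropyl member.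

A barrier says nothing about the saddle point itself. What has to be known next is how the bonds stand there. Bond orders are Wiberg bond orders in the IAO basis and charges are IAO charges, at B3LYP-D3(BJ)/def2-SVP. How do Si5-C4 and Si5-O3 stand against each other in the cyclopropyl member? Si5-C4 and Si5-O3 are about equally far along at the transition state of the cyclopropyl member. What can be said across the pair? The two members are about the same in the mean share of their change in bond order that the two forming and breaking bonds have made, the charge on Si5, the charge on O3 and the synchronicity, all at the transition state. Where on the path does the saddle point lie? The transition state is central in both members.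

What of C4, the carbon that silicon leaves? As computed, the charge on C4 at the transition state of the cyclopropyl member, -0.53 e, is more positive than that at the transition state of the methoxy member, -0.56 e.

Where does each step end? In the computed energies, the reaction energy in electronic energy between the separate, relaxed molecules of the two sides at ωB97M-V/def2-TZVP//B3LYP-D3(BJ)/def2-SVP in the gas phase for the methoxy member, 3.5 kcal/mol, is higher than that for the cyclopropyl member, -7.4 kcal/mol.

One doubt remains: what does the level used for the geometries give for the two barriers? In the calculation, the barrier in electronic energy above the reactant at its lowest located minimum at B3LYP-D3(BJ)/def2-SVP in the gas phase for the methoxy member, 40.7 kcal/mol, is higher than that for the cyclopropyl member, 34.1 kcal/mol.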